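Let us start with what the forecaster could see, and what not. It saw the two drawn structures, the list of bonds that change, and the questions asked. It saw no energy, no length, no bond order. You are in the same position for a moment, so look at the open chain `C/[N:8]=[C:6](\N)[CH:4]=[N+:3]=[CH-:5]` and at the ring `C[n:8]1[cH:5][n:3][cH:4][c:6]1N`.

What can you read off the drawing? The chain runs from N8 through C6, C4 and N3 to C5. N8 carries a methyl group, C6 an amino group. N3 is drawn with a formal positive charge, C5 with a formal negative one. The two ends of the chain are N8 and C5, and in the product they are joined, so N8-C5 forms and a ring of five atoms closes. No bond of the chain is cut on the way.

How did the forecaster go on from there? The forecaster reasoned that the chain closes by a redistribution of its pi electrons over five centres. It reasoned that the cost should lie mainly in bending the cumulated unit around N3. The forecaster thought that the amino group on C6 would push electron density toward N8 and help the attack on C5. The forecaster judged the open dipole to be rich in energy, and it expected the ring to be strongly stabilised. The reaction should then run strongly downhill in its view. From that the forecaster inferred a low barrier, and it expected a transition state that looks like the reactant. The chain would be only partly bent there, and the forming bond should still be long.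

Now to the calculation. You need a convention for the energies before you hear one: unless something else is named, an energy here is an electronic energy at ωB97M-V/def2-TZVP on geometries from B3LYP-D3(BJ)/def2-SVP in the gas phase, and a barrier is counted from the minimum at the reactant end of the path. How high is the climb? For this ring closure the computed path has a barrier of 3.0 kcal/mol in electronic energy above the minimum at the reactant end of the path at ωB97M-V/def2-TZVP//B3LYP-D3(BJ)/def2-SVP in the gas phase. Set against that number, the blind forecast of 11.0 kcal/mol for the barrier in electronic energy above the minimum at the reactant end of the path at ωB97M-V/def2-TZVP//B3LYP-D3(BJ)/def2-SVP in the gas phase came out 8.0 kcal/mol too high. The other end of the path is described by a reaction energy in electronic energy between the minima at the two ends of the path at ωB97M-V/def2-TZVP//B3LYP-D3(BJ)/def2-SVP in the gas phase that comes to -59.6 kcal/mol.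

Where do the two ends of the chain stand at the saddle point? The optimised structure, with a single imaginary frequency of 179i cm-1, has N8-C5 at 2.57 Å at the transition state. On this distance, the forecast of 2.15 Å for N8-C5 came out 0.42 Å too short. For scale, the finished ring has N8-C5 at 1.37 Å at the product end of the path.

How far have the bonds come at that point? One more convention is needed here: the bond orders are of Wiberg's kind, in the IAO basis and the charges are IAO charges, at B3LYP-D3(BJ)/def2-SVP. The new contact shows a bond order of 0.18 for N8-C5 at the transition state, and N8-C5 stands at 11% of its change in bond order. Around the chain you find a bond order of 2.03 for C5-N3, a bond order of 1.07 for C6-C4 and a bond order of 1.65 for N8-C6. And the charges on the two ends? The calculation finds C5 with a charge of -0.15 e at the reactant end of the path and C5 with a charge of -0.10 e at the transition state. The nitrogen end appears as N8 with a charge of -0.38 e at the reactant end of the path and N8 with a charge of -0.36 e at the transition state. As for the course of the path, the path has a single stage. That leaves the place of the saddle point along it: the blind forecast that the transition state would be early holds: the transition state is early.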